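`C=[CH:6]C.[H]/N=[C:1](/C)[N:9](C)C`

As drawn, the reacting carbon of propene, C6, is its central carbon and carries a methyl group, a methylene end and the hydrogen H6, while the reacting carbon of the amidine, C1, carries a methyl group, a doubly bonded imine nitrogen and N9, a nitrogen with two methyl groups: `C=[CH:6]C.[H]/N=[C:1](/C)[N:9](C)C>>C[NH:9]C.[H]/N=[C:1](/C)[C:6](=C)C`. The steps of one class all share one pattern of changing bonds between the same elements; in this step a carbon-carbon bond forms, a hydrogen-nitrogen bond forms, a carbon-hydrogen bond breaks and a carbon-nitrogen bond breaks; the members are steps that start from two molecules, taken from a public data set and computed anew. The sorting looks at the changing bonds and at which of them share an atom, at nothing beyond in the molecules; the members hold up to 10 non-hydrogen atoms. In propene, C6 belongs to the carbon-carbon double bond, and H6 is the one hydrogen on that carbon. In the amidine, a single bond joins N9 to C1. Two bonds break, C6-H6 and N9-C1, and two bonds form, C1-C6 and N9-H6. At the saddle point the reacting atoms make up a ring of four atoms, running C1, N9, H6, C6. One product is dimethylamine, in which N9 now bears the former H6. The other is an imine in which C1 bears C6 in place of N9, and C6 bears C1 in place of H6. One level throughout, B3LYP-D3(BJ)/def2-SVP, gas phase, geometries and harmonic frequencies included; in this class two molecules meet at the saddle point; each barrier is taken from the separated molecules. At absolute zero the vibrations still hold energy, the zero-point energy; its change up to the saddle point corrects the electronic barrier. For this step the calculation gives 71.9 kcal/mol in electronic energy and 70.6 kcal/mol with zero-point energy: its correction is -1.3 kcal/mol. Among 130 steps of this class the correction runs from -2.6 kcal/mol to -0.4 kcal/mol in four cases of five, with -1.6 kcal/mol as its median; the step told here lies inside that range. With 1.6 kcal/mol taken off, the electronic barrier met the barrier with zero-point energy within 1.2 kcal/mol in at least four of five counted steps; the same serves for a further step of the class. Checked on this step itself: 70.3 kcal/mol from the rule, 70.6 kcal/mol from the calculation, a distance of 0.3 kcal/mol, inside the margin.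

How often such an estimate holds was counted on some computed cases of the class; for further cases it may hold less often.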